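I start with what is drawn. One partner is `C=C=N`, labelled `[C:2](=[NH:1])=[CH2:5]`. C2 sits in the middle of a cumulated chain. On one side it is double-bonded to N1, which carries a hydrogen. On the other side it is double-bonded to the methylene end C5. The other partner is `C=CC(=O)NN`, labelled `C=C[C:4](=O)[NH:6]N`. C4 is a carbonyl carbon. It holds a vinyl group, an oxygen and N6. N6 carries a hydrogen and a terminal amino group.

Now the product, `[H]/[N:1]=[C:2](/[CH2:5][C:4](=O)C=C)[NH:6]N`. I go through the bonds one at a time. N6-C2 forms. C5-C4 forms. N6-C4 breaks. C5-C2 drops to a single bond. So the acyl group leaves N6 and ends on C5, while N6 ends on C2. The reacting atoms N6, C2, C5 and C4 make a ring of four atoms at the transition state.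

What would one expect from the structures alone? The forecaster reasoned that C2 should be the site that N6 attacks. It reasoned that C5 would turn carbanion-like only once nitrogen had begun to bond to C2. C5 would then attack the carbonyl carbon C4, and the amide bond was expected to give way as the new carbon-carbon bond grew. So the forecaster expected N6-C2 to change before C5-C4, on a path with one transition state but two stages. The forecaster judged N6 to be a weak nucleophile because its lone pair should be tied into the carbonyl. It thought the four-centre geometry would force poor angles, so the barrier was expected to reflect both handicaps. Against that, the forecaster argued that the cumulated partner should be a willing electrophile. The transition state was expected to be central.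

I commit to that and walk the path. Two conventions before any number. For the energies, the level is B3LYP-D3(BJ)/def2-SVP in the gas phase and the energies are given in electronic energy, unless something else is named; a barrier is counted from the complex of the two partners. For the bonds, by bond order is meant the Wiberg bond order in the IAO basis, by charge the IAO charge.

I stop near the top and look at the three bonds of the ring. In the calculation, 49% into the stretch of the path in which the bonds change, the electronic energy at B3LYP-D3(BJ)/def2-SVP in the gas phase stands at 39.8 kcal/mol above the complex of the two partners; C5-C4 is 2.30 Å long (bond order 0.27), N6-C2 is 1.54 Å long (0.82), N6-C4 is 1.62 Å long (0.71).

Where is the top itself? According to the calculation, the transition state comes at 53% of the stretch of the path in which the bonds change. On the position: the blind forecast that the transition state would be central holds: judged by how far the bond changes have come, the transition state is central.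

How high is it? The calculation gives a barrier of 40.0 kcal/mol in electronic energy above the complex of the two partners at B3LYP-D3(BJ)/def2-SVP in the gas phase. With the second functional on the same geometry it gives a barrier of 43.2 kcal/mol in electronic energy above the complex of the two partners at ωB97M-V/def2-TZVP//B3LYP-D3(BJ)/def2-SVP in the gas phase. On the height: the blind forecast of 32.0 kcal/mol for the barrier in electronic energy above the complex of the two partners at B3LYP-D3(BJ)/def2-SVP in the gas phase came out 8.0 kcal/mol too low.

Next, the sequence of the two new bonds. In the calculation, N6-C2 reaches half of its change at 23% of the stretch of the path in which the bonds change. For the carbon-carbon bond, C5-C4 reaches half of its change at 60% of that stretch. On the sequence: the blind forecast that N6-C2 would change before C5-C4 along the path holds: along the path N6-C2 changes before C5-C4.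

And the bond that goes? For the amide bond the calculation says that N6-C4 reaches half of its change at 58% of the stretch of the path in which the bonds change. Against the nitrogen's new bond, along the path N6-C2 changes before N6-C4.

On the shape of the path: the blind forecast that the path would run in two stages does not hold: the path runs in one stage.

I finish at the product end and look at the same three bonds once more. In the calculation, 100% into the stretch of the path in which the bonds change, the electronic energy at B3LYP-D3(BJ)/def2-SVP in the gas phase stands at -1.8 kcal/mol above the complex of the two partners; C5-C4 is 1.54 Å long (bond order 0.94), N6-C2 is 1.41 Å long (1.07), N6-C4 is 2.38 Å long (0.06).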